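Take the step as drawn, `C[Si](C)(C)Oc1cc[c:10]2c(c1)[c:7]([C:3](=[O:5])[O-:2])[n:8][o:1]2>>C[Si](C)(C)Oc1cc[c:10]([O-:1])c([C:7]#[N:8])c1.[C:3](=[O:5])=[O:2]`, and ask what stands where. The carboxylate group, C3 with O2 and O5, sits on C7 of a five-membered ring. In that ring C7 is bonded to N8, N8 to O1, and O1 to C10 of the benzene ring. A trimethylsilyloxy group stands on the benzene ring as well, on none of the labelled atoms. Two bonds break: C3-C7 and N8-O1. On the right-hand side, C3 with O2 and O5 is carbon dioxide, C7 and N8 make up the cyano group, and O1 is a negatively charged oxygen on C10.

The step drawn here, read from left to right, is a Kemp decarboxylation, in which a 1,2-benzisoxazole-3-carboxylate loses carbon dioxide as the N-O bond breaks, drawn as one step.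

What has to be known now? How high does the path climb between these two ends, and is "the barrier" one number or several? A figure needs its terms, and they come first: what follows is electronic energy at ωB97M-V/def2-TZVP on geometries from B3LYP-D3(BJ)/ma-def2-SVP (with p functions on hydrogen) in a conductor-like polarizable continuum model of acetonitrile, with each barrier counted from the reactant at its lowest located minimum, wherever nothing else is named; the geometries were optimised in that medium too. On those terms, the calculation finds a barrier that comes to 30.6 kcal/mol above the reactant at its lowest located minimum, in electronic energy at ωB97M-V/def2-TZVP//B3LYP-D3(BJ)/ma-def2-SVP (with p functions on hydrogen) in a conductor-like polarizable continuum model of acetonitrile.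

That is one figure from one method. Does it survive a change of method with the structures left alone? Keeping the structures of the saddle point and of the minima on both sides as B3LYP-D3(BJ)/ma-def2-SVP (with p functions on hydrogen) gave them, the barrier in electronic energy above the reactant at its lowest located minimum in a conductor-like polarizable continuum model of acetonitrile is 22.8 kcal/mol at B3LYP-D3(BJ)/ma-def2-SVP (with p functions on hydrogen), 19.7 kcal/mol at B3LYP-D3(BJ)/def2-TZVP, 27.1 kcal/mol at PBE0-D3(BJ)/def2-TZVP, 29.3 kcal/mol at ωB97X-D/def2-TZVP and 30.6 kcal/mol at ωB97M-V/def2-TZVP.

One more thing has to be asked. The reactant carries its negative charge on the carboxylate group, and the product carries it on O1. What does the surrounding medium do to the barrier? Three continuum models can be set beside each other. Going from the gas phase to a conductor-like polarizable continuum model of dichloromethane at B3LYP-D3(BJ)/ma-def2-SVP (with p functions on hydrogen), both on the geometries optimised in a conductor-like polarizable continuum model of acetonitrile, in electronic energy, raises the barrier, counted from the reactant at its lowest located minimum, by 10.1 kcal/mol. Next, going from the gas phase to a conductor-like polarizable continuum model of acetonitrile at B3LYP-D3(BJ)/ma-def2-SVP (with p functions on hydrogen), both on the geometries optimised in a conductor-like polarizable continuum model of acetonitrile, in electronic energy, raises the barrier, counted from the reactant at its lowest located minimum, by 11.2 kcal/mol. Last, going from the gas phase to a conductor-like polarizable continuum model of water at B3LYP-D3(BJ)/ma-def2-SVP (with p functions on hydrogen), both on the geometries optimised in a conductor-like polarizable continuum model of acetonitrile, in electronic energy, raises the barrier, counted from the reactant at its lowest located minimum, by 11.4 kcal/mol.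

One question remains: where does the step lead? The path has a reaction energy of -22.8 kcal/mol between the minima at the two ends of the path, in electronic energy at B3LYP-D3(BJ)/ma-def2-SVP (with p functions on hydrogen) in a conductor-like polarizable continuum model of acetonitrile. The same path shows a reaction energy of -24.2 kcal/mol between the minima at the two ends of the path, in electronic energy at ωB97M-V/def2-TZVP//B3LYP-D3(BJ)/ma-def2-SVP (with p functions on hydrogen) in a conductor-like polarizable continuum model of acetonitrile.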